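The step as drawn, `CC[C@@:3]1(c2ncco2)[CH2:8][C:2](=O)[O:4]1>>CC[C:3](c1ncco1)=[O:4].O=[C:2]=[CH2:8]`, places an ethyl group and an oxazole ring on one carbon, C3, of the reactant, with the methylene carbon C8 as its neighbour on one side and the oxygen O4 on the other. The oxazole ring is attached through its carbon that lies between the ring nitrogen and the ring oxygen. On the left stands one molecule, `CC[C@@]1(c2ncco2)CC(=O)O1`, built on a four-membered ring; on the right stand two, the ketone `CCC(=O)c1ncco1` and the ketene `C=C=O`. As drawn, from left to right, this step is a [2+2] cycloreversion of a beta-lactone to a ketene and a carbonyl compound.

In the reactant, the carbonyl carbon C2 is bonded to both C8 and O4, and C3 is a stereocentre. All the substituents of the ring stand at C3; C8 carries two hydrogens, and C2 carries its carbonyl oxygen. Two ring bonds on opposite sides of the ring are gone on the product side: C8-C3 breaks, and O4-C2 breaks in the same step. No two atoms that are apart in the reactant become bonded. C3-O4 rises to a double bond, and O4 is the carbonyl oxygen of the ketone, with C3 as its carbonyl carbon. C8-C2 rises to a double bond, and C8 is the methylene end of the ketene, with C2 as its central carbon. The stereocentre at C3 is absent from the ketone.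

The geometries, the harmonic frequencies and the energies all come from one level, B3LYP-D3(BJ)/def2-SVP in the gas phase; both reaction energies are differences between the separate, relaxed molecules of the two sides, product side less reactant side; in this class one molecule becomes two; 298.15 K, every species an ideal gas at 1 atm. The electronic reaction energy of this step, 27.3 kcal/mol, becomes 9.6 kcal/mol in free energy: the correction amounts to -17.7 kcal/mol. One molecule ends as two, so vibration has turned into free motion: the entropy term alone comes to -14.0 kcal/mol; zero-point energy and thermal enthalpy make up the other -3.7 kcal/mol of the correction. Leaving the class aside and counting all 8,144 computed steps in which one molecule becomes two, none larger than 24 non-hydrogen atoms, the median of the corrections is -15.1 kcal/mol and four in five fall between -17.1 kcal/mol and -13.3 kcal/mol; for a step whose class is not counted, that gives: electronic reaction energy less 15.1 kcal/mol, margin 2.0 kcal/mol. The margin is too narrow for some kinds of splitting, though, which take off about 18 kcal/mol. In this class by itself 167 steps are counted: a median correction of -17.5 kcal/mol, with four in five from -18.4 kcal/mol to -16.9 kcal/mol; this step lies inside that range. The class's rule gives a further step's reaction energy in free energy as its electronic reaction energy less 17.5 kcal/mol, give or take 0.9 kcal/mol, as far as that range reaches from the median; the margins told here describe the correction's spread, not the reaction energy's accuracy. For this step the count of molecules alone leads to 12.2 kcal/mol, the calculation to 9.6 kcal/mol: a gap of 2.6 kcal/mol, outside the count's margin of 2.0 kcal/mol. The class's rule on this step: 27.3 kcal/mol less 17.5 kcal/mol gives 9.8 kcal/mol, 0.2 kcal/mol from the computed 9.6 kcal/mol, inside the class's margin of 0.9 kcal/mol; the nearer estimate is the class's.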